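The forecaster could see the structures and the bonds that change, and it could see no number from the calculation. The reaction as drawn is `CC(C)/[CH:1]=[S+:5]/[O-:7].C/[CH:8]=[CH:9]/C=O>>CC(C)[C@@H:1]1[S:5][O:7][C@@H:9](C=O)[C@@H:8]1C`.

As drawn, from left to right, this step is a 1,3-dipolar cycloaddition of a sulfine (a thiocarbonyl oxide) to an alkene.

Partner A is `CC(C)/[CH:1]=[S+:5]/[O-:7]`, which bears C1, S5 and O7, and partner B is `C/[CH:8]=[CH:9]/C=O`, which bears C8 and C9.

What do the structures show? In partner A the chain runs from C1 through S5 to O7, with a formal positive charge on S5 and a formal negative charge on O7, and C1 bears an isopropyl group. In partner B the double bond joins C8 and C9. C8 bears a methyl group and C9 bears the formyl group. In the product a five-membered ring holds C1, S5, O7, C9 and C8. The new bonds are C1-C8 and O7-C9.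

How long should those two bonds be at the transition state? The forecaster reasoned that C1 would carry the nucleophilic character of the dipole, and that C8 would be the electrophilic site of partner B. It expected C1-C8 to be the shorter of the two. The forecaster thought O7 would be the weaker nucleophile. O7-C9 should therefore stay long. The isopropyl group and the methyl group should keep C1-C8 from getting too short. The forecaster guessed a length for each bond on these lines.

Where on the path should the transition state sit? The forecaster pictured it near the middle, with one bond partly formed and the other still long.

How high should the barrier be? The forecaster judged a sulfine to be a moderate dipole. It reasoned that the frontier orbital gap to an electron-deficient alkene should be reasonable. It concluded that the barrier would mostly reflect the intrinsic interaction of dipole and alkene, and it guessed a height above the complex of the two partners on that footing.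

Now the calculation, and the geometry of the saddle point, which is exo, with the formyl group s-cis to the C8-C9 double bond. The optimised structure has a C1-C8 distance of 2.02 Å at the transition state. The forecast of 2.18 Å for C1-C8 is 0.16 Å longer than the calculated value.

The oxygen end of the ring shows an O7-C9 distance of 2.27 Å. The forecast of 2.45 Å for O7-C9 is 0.18 Å longer than the calculated value.

The ring of the product has a C1-C8 distance of 1.56 Å at the product end of the path and an O7-C9 distance of 1.42 Å.

How far have the bonds come at the saddle point? Charges are IAO charges and bond orders are Wiberg bond orders in the IAO basis, at B3LYP-D3(BJ)/def2-SVP. The new bonds stand as C1-C8 with a bond order of 0.51 at the transition state and O7-C9 with a bond order of 0.29. The remaining bonds on the list stand as C1-S5 with a bond order of 1.22, C8-C9 with a bond order of 1.38 and S5-O7 with a bond order of 1.17. C1-C8 has covered 52% of the way to its product bond order, and O7-C9 has covered 29% of the way to its product bond order. The two forming bonds have made 40% of their change in bond order on average. The blind forecast that the transition state would be central holds: the transition state is central.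

What happens to the charge on the way there? The carbon end of partner A shows a charge of -0.36 e on C1 at the reactant end of the path beside a charge of -0.25 e on C1 at the transition state. Its oxygen end shows a charge of -0.79 e on O7 at the reactant end of the path beside a charge of -0.69 e on O7 at the transition state. Across the two molecules, partner A has taken up 0.03 e of charge at the transition state, and partner B has given up 0.03 e of charge at the transition state.

What remains is the energy. Barriers are counted from the complex of the two partners; unless something else is named they are given in electronic energy, in the gas phase, at ωB97M-V/def2-TZVP//B3LYP-D3(BJ)/def2-SVP. For the whole step the calculation has a reaction energy in electronic energy between the minima at the two ends of the path at ωB97M-V/def2-TZVP//B3LYP-D3(BJ)/def2-SVP in the gas phase that comes to -23.8 kcal/mol.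

The climb to the transition state is a barrier in electronic energy above the complex of the two partners at ωB97M-V/def2-TZVP//B3LYP-D3(BJ)/def2-SVP in the gas phase that comes to 23.4 kcal/mol. The blind forecast of 17.0 kcal/mol for the barrier in electronic energy above the complex of the two partners at ωB97M-V/def2-TZVP//B3LYP-D3(BJ)/def2-SVP in the gas phase lies 6.4 kcal/mol under the calculated value.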